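`COC[N:9]=[N+:4]=[N-:5].C/[CH:1]=[CH:7]/C1OCCO1`

Two bonds have to be made in this step, N9-C1 and N5-C7: `COC[N:9]=[N+:4]=[N-:5].C/[CH:1]=[CH:7]/C1OCCO1>>COC[N:9]1[N:4]=[N:5][C@H:7](C2OCCO2)[C@H:1]1C`. On the left stand the azide `COC[N:9]=[N+:4]=[N-:5]` and the alkene `C/[CH:1]=[CH:7]/C1OCCO1`, and on the right stands the ring compound `COC[N:9]1[N:4]=[N:5][C@H:7](C2OCCO2)[C@H:1]1C`. In the azide, N9 carries the methoxymethyl group and is doubly bonded to the central atom N4, which bears the formal positive charge, while the terminal atom N5 bears the formal negative charge. In the alkene, C1 carries the methyl group and C7 carries the dioxolane ring, a ring of five atoms with two oxygens in it. The new bond N9-C1 joins the nitrogen bearing the methoxymethyl group to the carbon bearing the methyl group, and the new bond N5-C7 joins the terminal nitrogen to the carbon bearing the dioxolane ring. Nothing has to be broken outright. As drawn, C1-C7 drops to a single bond, and N9-N4 drops to a single bond. N4-N5 is drawn double on both sides of the arrow. N9, N4, N5, C7 and C1 make up a ring of five atoms in the drawn product, which carries no formal charges.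

As drawn, from left to right, this step is a 1,3-dipolar cycloaddition of an azide to an alkene.

Every number on this path needs its convention. Here the level is B3LYP-D3(BJ)/def2-SVP in the gas phase, energies are told in electronic energy and a barrier is measured from the complex of the two partners, save where something else is named. Charges are IAO charges and bond orders are Wiberg bond orders in the IAO basis.

Of all the atoms, N9 and C1 on one side and N5 and C7 on the other are the ones to look at along the path, from the reactant end onward. The point at 2% of the stretch of the path in which the bonds change has an electronic energy at B3LYP-D3(BJ)/def2-SVP in the gas phase of 9.6 kcal/mol above the complex of the two partners, with 2.52 Å for N9-C1 (bond order 0.06), 2.62 Å for N5-C7 (0.05).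

Where does the transition state lie on this path? The transition state is reached at 42% of the stretch of the path in which the bonds change. How high does it stand above the complex of the two partners? The climb to the transition state comes to a barrier of 17.4 kcal/mol in electronic energy above the complex of the two partners at B3LYP-D3(BJ)/def2-SVP in the gas phase. Beside that value stands a barrier of 22.0 kcal/mol in electronic energy above the complex of the two partners at ωB97M-V/def2-TZVP//B3LYP-D3(BJ)/def2-SVP in the gas phase.

How far have N9-C1 and N5-C7 come at the transition state? Early or late is judged here by the bond orders: on average the two forming bonds have come 33% of their way at the transition state (early under 40%, late over 60%), which makes it early; the place on the way, in per cent of the stretch, is a second measure. The path has a single stage.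

N9-C1 and N5-C7 are again the bonds to read. The point at 96% of the stretch of the path in which the bonds change has an electronic energy at B3LYP-D3(BJ)/def2-SVP in the gas phase of 13.6 kcal/mol below the complex of the two partners, with 1.61 Å for N9-C1 (bond order 0.88), 1.59 Å for N5-C7 (0.92). At 96% of that stretch the path is not yet at its end: the energy there lies 11.5 kcal/mol above the minimum at the product end of the path. For the whole step the calculation gives a reaction energy of -25.1 kcal/mol in electronic energy between the minima at the two ends of the path at B3LYP-D3(BJ)/def2-SVP in the gas phase.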